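A: On seeing `[H]/[N:6]=[C:8](\O)[CH2:4][N:7]=O` beside `O=[N:7][NH:6][C:8](O)=[CH2:4]`, the forecaster thought of a nitroso group that would travel from carbon to nitrogen across one intervening carbon. The reacting atoms C4, C8, N6 and N7 close a ring of four atoms at the transition state.

B: What must happen, read from the drawings alone?

A: N6-N7 forms and C4-N7 breaks. C8-C4 rises to a double bond, and N6-C8 drops to a single bond. The hydroxyl group stays on C8 throughout.

B: How did the forecaster get from there to a height?

A: The forecaster reasoned that a four-membered cyclic passage would be costly, and that both partial bonds to N7 would have to be long and weak at the saddle point. It reasoned that the lone pair and the polarised double bond to oxygen on the migrating nitrogen should ease the passage, so that N7 could accept from one terminus while donating toward the other. The hydroxyl group was expected to help somewhat. The forecaster concluded that the barrier should lie above that of an ordinary hydrogen shift and below a full homolysis of the carbon-nitrogen bond.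

B: And the place of the saddle point along the way?

A: The forecaster argued that both bonds at stake are single bonds to the same nitrogen, and that reactant and product should be alike in kind. From this it expected a saddle point midway. The breaking bond was expected to be stretched, and the forming one was expected to stand still beyond a finished single bond.

B: Then take the geometry. Where does the breaking bond start?

A: The optimised structures show a C4-N7 distance of 1.49 Å at the reactant end of the path. At the saddle point the calculation finds a C4-N7 distance of 2.34 Å at the transition state. On that stretch, the forecast of 2.02 Å for C4-N7 was 0.32 Å too short.

B: The forming bond?

A: The same structure has an N6-N7 distance of 2.03 Å. The forecast of 1.95 Å for N6-N7 was 0.08 Å too short, which counts as a hit. The bond ends with an N6-N7 distance of 1.33 Å at the product end of the path.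

B: Is that structure a true saddle point, and what moves in it?

A: It carries a single imaginary frequency of 217i cm-1. In that motion C4-N7 makes up 52% of the stretching of the two forming and breaking bonds in the imaginary mode, and N6-N7 makes up 48% of the stretching of the two forming and breaking bonds in the imaginary mode.

B: Lengths of unlike bonds are awkward to compare. What do the bond orders say?

A: A word on terms: by bond order is meant the Wiberg bond order in the IAO basis, by charge the IAO charge, at B3LYP-D3(BJ)/def2-SVP. The ring then shows a bond order of 0.35 for C4-N7 at the transition state and a bond order of 0.44 for N6-N7. The two flanking bonds come with a bond order of 1.35 for C8-C4 and a bond order of 1.36 for N6-C8.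

B: How far along is each of the two bonds to N7?

A: C4-N7 stands at 67% of its change in bond order, while N6-N7 stands at 34% of its change in bond order. Along the path the bonds change in one stage, with a synchronicity of 0.68 at the transition state.

B: And the pair as a whole?

A: On average the two forming and breaking bonds stand at 50% of their change in bond order at the transition state. As to where the saddle point lies, the blind forecast that the transition state would be central holds: the saddle point is central.

B: Does charge move on the carbon that is left?

A: The calculation assigns -0.22 e on C4 at the reactant end of the path and -0.40 e on C4 at the transition state. For the migrating nitrogen it is 0.11 e on N7 at the reactant end of the path and 0.19 e on N7 at the transition state.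

B: Now the energies. On what footing?

A: Here energies are given in electronic energy at ωB97M-V/def2-TZVP//B3LYP-D3(BJ)/def2-SVP in the gas phase, unless something else is named, and a barrier is counted from the minimum at the reactant end of the path. The two ends of the path are linked by a reaction energy in electronic energy between the minima at the two ends of the path at ωB97M-V/def2-TZVP//B3LYP-D3(BJ)/def2-SVP in the gas phase that comes to 3.9 kcal/mol.

B: How high is the climb?

A: The passage through the ring costs a 38.7 kcal/mol barrier in electronic energy above the minimum at the reactant end of the path at ωB97M-V/def2-TZVP//B3LYP-D3(BJ)/def2-SVP in the gas phase. For this height, the blind forecast of 38.0 kcal/mol for the barrier in electronic energy above the minimum at the reactant end of the path at ωB97M-V/def2-TZVP//B3LYP-D3(BJ)/def2-SVP in the gas phase was 0.7 kcal/mol too low, which counts as a hit.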